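`CO[C:1]([CH:9]=[CH2:2])=[CH2:4].O=C1C=CC(=O)[CH:8]=[C:5]1F`

In the ring of six atoms C1, C9, C2, C5, C8 and C4 of the step `CO[C:1]([CH:9]=[CH2:2])=[CH2:4].O=C1C=CC(=O)[CH:8]=[C:5]1F>>CO[C:1]1=[CH:9][CH2:2][C@:5]2(F)C(=O)C=CC(=O)[C@@H:8]2[CH2:4]1`, which bonds are new, which are gone, and what does each molecule bring to that ring? As drawn, from left to right, this step is a Diels-Alder reaction. The diene `[CH2:2]=[CH:9][C:1](=[CH2:4])OC` is an open chain of four carbons in the order C4, C1, C9, C2, drawn with its double bonds at C1-C4 and C2-C9. A methoxy group sits on C1, and C2 and C4 are methylene ends. The dienophile `O=C1C=CC(=O)[C:5](F)=[CH:8]1` is a fluorinated benzoquinone, a six-membered ring with two ketone groups, and it enters through its ring double bond C5-C8. Fluorine sits on C5 and one hydrogen on C8. The product side holds one molecule, `CO[C:1]1=[CH:9][CH2:2][C@:5]2(F)C(=O)C=CC(=O)[C@@H:8]2[CH2:4]1`, two six-membered rings fused at C5-C8. Two bonds are new. C2-C5 forms between a methylene end of the diene and the fluorine-bearing carbon, and C4-C8 forms between the methylene end next to the methoxy-bearing carbon and the hydrogen-bearing carbon. C1-C4 drops to a single bond, C2-C9 drops to a single bond, and C5-C8 drops to a single bond, while C9-C1 rises to a double bond. In the product the methoxy group sits on C1, a carbon of that new double bond. C5 and C8 are drawn as stereocentres in the product, with C5 bonded to no hydrogen. The two reaction energies told here are taken between the separate, relaxed molecules of the two sides, as the product side's energy less the reactant side's; the class is one in which two molecules become one; energies, geometries and harmonic frequencies alike come from B3LYP-D3(BJ)/def2-SVP, gas phase. A correction of +4.6 kcal/mol leads from this step's reaction energy of -44.6 kcal/mol in electronic energy to -40.0 kcal/mol with zero-point energy. Joining two molecules into one turns part of their free motion into vibrations; each vibration holds zero-point energy even at absolute zero, and the product side carries more of that energy. Leaving the class aside and counting all 22,029 computed steps in which two molecules become one, none larger than 28 non-hydrogen atoms, the middle one of the corrections is +4.5 kcal/mol; four in five stay between +3.4 kcal/mol and +5.6 kcal/mol; where no class is known, add 4.5 kcal/mol to the electronic reaction energy and keep a margin of 1.1 kcal/mol. That margin comes from the classes counted, most of them cycloadditions, and holds less often outside them. For the 4,083 steps counted in this class alone the correction has a median of +5.1 kcal/mol and spans +3.6 kcal/mol to +5.6 kcal/mol in four cases of five; this step's own correction lies inside that range. On a further step of the class the estimate of the reaction energy with zero-point energy is its electronic reaction energy plus 5.1 kcal/mol, give or take 1.5 kcal/mol, as far as that range reaches from the median; the two margins come from how far the corrections scatter; the error of the level itself is in neither. On this step, by the count of molecules alone, -44.6 kcal/mol plus 4.5 kcal/mol gives -40.1 kcal/mol, 0.1 kcal/mol from the computed -40.0 kcal/mol: inside the count's margin of 1.1 kcal/mol. With the class known, -44.6 kcal/mol plus 5.1 kcal/mol comes to -39.5 kcal/mol, which leaves 0.5 kcal/mol to the computed -40.0 kcal/mol, inside the class's margin of 1.5 kcal/mol; on this step the rule by the count of molecules is the closer of the two.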